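`COC(=O)C[C:5](=[CH2:1])[CH2:7][S@@:9](C)=[O:4]`

The bond to be made is C1-O4 and the bond to be broken is C7-S9 in the step `COC(=O)C[C:5](=[CH2:1])[CH2:7][S@@:9](C)=[O:4]>>COC(=O)C[C:5]([CH2:1][O:4][S:9]C)=[CH2:7]`. As drawn, from left to right, this step is a [2,3]-sigmatropic rearrangement of an allylic sulfoxide or selenoxide (the Mislow-Evans type).

What is the reactant made of? It is one open-chain molecule with no ring anywhere. Its middle allyl carbon is C5, which carries three carbon neighbours: the terminal methylene C1 through a double bond, the methylene C7 through a single bond, and a further methylene that leads on to a methyl ester.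

What sits at the reacting atoms? C1 bears two hydrogens and is bonded to C5 alone among the heavy atoms. C7 bears two hydrogens and joins C5 to S9. S9 carries a methyl group and O4, drawn with a double bond, and it is the one stereocentre drawn in the reactant. O4 is bonded to S9 alone.

Which other bonds change in the same step? C5-C7 rises to a double bond. C1-C5 drops to a single bond. S9-O4 drops to a single bond. The ester arm on C5 and the methyl group on S9 keep their bonds as drawn.

What do the reacting atoms make at the saddle point? There C1, C5, C7, S9 and O4 form a ring of five atoms.

What is new in the product? It is an isomer of the reactant, again open-chain. O4 now bridges C1 and S9, C7 is the terminal methylene on C5, and S9 is drawn with no stereo mark, bonded to O4 and its methyl group.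

Both barriers are electronic energies in the gas phase, counted from the reactant at its lowest located minimum, on geometries from B3LYP-D3(BJ)/def2-SVP. Between B3LYP/def2-SVP and B3LYP-D3(BJ)/def2-SVP this step's barrier moves by -1.9 kcal/mol: from 17.7 kcal/mol to 15.8 kcal/mol. For that change the class's median is -0.8 kcal/mol over 99 steps computed alike; eight of ten lie between -1.5 kcal/mol and +0.1 kcal/mol; this step lies under the lower end of that span. A next step of this class computed alike: its barrier at B3LYP/def2-SVP plus the class's median, give or take 0.9 kcal/mol, is what to expect at B3LYP-D3(BJ)/def2-SVP: it held in eight of ten or more of these steps. On this step itself 17.7 kcal/mol with the median added gives 16.9 kcal/mol, 1.1 kcal/mol from the 15.8 kcal/mol at B3LYP-D3(BJ)/def2-SVP: outside that allowance; taken as it is, the barrier at B3LYP/def2-SVP misses that at B3LYP-D3(BJ)/def2-SVP by 1.9 kcal/mol; this step is one of the 99 steps counted. B3LYP-D3(BJ)/def2-SVP puts this step's barrier too low: on the same geometries ωB97M-V/def2-TZVP gives 29.9 kcal/mol.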